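`C[Si](C)(C)[CH2:3][c:6]1[n:7][o:4][c:8](=O)[o:5]1`

A trimethylsilyl group stands on the methylene carbon C3, and this methylene carbon stands on a ring carbon, C6, of `C[Si](C)(C)Cc1noc(=O)o1`. The ring holds five atoms: two carbons, two oxygens and one nitrogen. In the labelled drawing, `C[Si](C)(C)[CH2:3][c:6]1[n:7][o:4][c:8](=O)[o:5]1`, the ring runs from C6 to N7, on to O4, on to C8, on to O5 and back to C6. C6 therefore has N7 and O5 as its ring neighbours and C3 as its substituent. C8 lies between the two ring oxygens O4 and O5 and also carries an unlabelled carbonyl oxygen. The silicon atom is bound to C3 and to three methyl groups, and none of these bonds changes. The whole step, with its labels, is `C[Si](C)(C)[CH2:3][c:6]1[n:7][o:4][c:8](=O)[o:5]1>>C[Si](C)(C)[CH2:3][N:7]=[C:6]=[O:5].O=[C:8]=[O:4]`.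

In this one step the substituent changes its point of attachment and the ring splits into two molecules. At the methylene carbon, C3-C6 breaks and a new bond, C3-N7, forms, so the methylene carbon passes from ring carbon to ring nitrogen and takes the trimethylsilyl group with it. In the ring, N7-O4 breaks and C8-O5 breaks. This leaves two fragments: one holds N7, C6 and O5, and the other holds O4, C8 and the carbonyl oxygen. In the first fragment, C6-O5 rises to a double bond. The product is the isocyanate `C[Si](C)(C)[CH2:3][N:7]=[C:6]=[O:5]`, in which the trimethylsilyl group stands on C3 and C3 stands on N7. In the second fragment, O4-C8 rises to a double bond. This fragment leaves as carbon dioxide, `O=[C:8]=[O:4]`, with C8 between O4 and the former carbonyl oxygen.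

This reaction's class has a card, which rests on 32 reactions of our own computing; each is, as drawn, a loss of carbon dioxide from a dioxazolone to an isocyanate (the Lossen type), and has a path that joins its two ends; all of them start from a 1,4,2-dioxazol-5-one whose group at position 3 is bound through a saturated carbon or is a 2-bromophenyl, 2-furyl, oxazol-2-yl or pyridin-3-yl group, and have 7 to 13 non-hydrogen atoms in all; of this reaction the same holds, and the card was counted without it. A barrier counts from the minimum at the reactant end of the path; all energies are electronic, at ωB97M-V/def2-TZVP//B3LYP-D3(BJ)/def2-SVP in the gas phase. On the card the middle eight tenths of the barriers run from 41.5 kcal/mol to 43.8 kcal/mol, around a median of 42.3 kcal/mol: that median is the estimate for this reaction. The card's test on itself: each member is left out in turn and given the median of the others; the mean absolute error is 1.2 kcal/mol, and 88% of the estimates lie within two kcal/mol. For this reaction the calculation gives a barrier of 41.8 kcal/mol. That lies inside the span of the card's middle eight tenths. At 0.5 kcal/mol too high, the estimate's miss is smaller than the card's mean error of 1.2 kcal/mol. At the saddle point, C3-N7: between 2.16 Å and 2.29 Å in eight of ten of the card's reactions, 2.21 Å in their median, which is the estimate, 2.19 Å in the calculation, 0.02 Å apart; C3-C6: between 1.53 Å and 1.62 Å in eight of ten of the card's reactions, 1.57 Å in their median, which is the estimate, 1.55 Å in the calculation, 0.02 Å apart; N7-O4: between 1.92 Å and 1.96 Å in eight of ten of the card's reactions, 1.93 Å in their median, which is the estimate, 1.95 Å in the calculation, 0.02 Å apart; C8-O5: between 2.15 Å and 2.25 Å in eight of ten of the card's reactions, 2.19 Å in their median, which is the estimate, 2.16 Å in the calculation, 0.03 Å apart. Judged by how far the bond changes have come, the transition state is central.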